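`C[C:6](C)([CH:5]=O)[C:1](=O)[NH2:7]`

Making N7-C5 and breaking C6-C5 and C1-N7 is the task in `C[C:6](C)([CH:5]=O)[C:1](=O)[NH2:7]>>C[C:6](C)=[C:1]=O.O=[CH:5][NH2:7]`: what happens at these atoms, and how far does the barrier of this step depend on the calculation? The bonds that change in this step: a carbon-nitrogen bond forms, a carbon-carbon bond breaks, a carbon-nitrogen bond breaks and a carbon-carbon single bond becomes a double bond; the members of its class, steps that start from one molecule, drawn from two public data sets and recomputed here, share this pattern. For the class it counts which bonds change and which of them share an atom, nothing else in the molecule; no member has more than 10 non-hydrogen atoms. The reactant `C[C:6](C)([CH:5]=O)[C:1]([NH2:7])=O` is a single open-chain molecule built around the carbon C6. C6 carries two methyl groups, the formyl carbon C5 and the amide carbon C1. C5 bears a doubly bonded oxygen and one hydrogen. C1 bears a doubly bonded oxygen and the nitrogen N7, and N7 bears two hydrogens. The chain of reacting atoms runs N7, C1, C6, C5, and the two ends of this chain, N7 and C5, have no bond between them in the reactant. At the saddle point the reacting atoms form a ring of four atoms. The step ends in two molecules. In the ketene `C[C:6](C)=[C:1]=O`, C6-C1 rises to a double bond: C6 now bears the two methyl groups and C1, and C1 bears C6 and its oxygen. In formamide `[NH2:7][CH:5]=O`, the new bond is N7-C5: C5 now bears its oxygen, its hydrogen and N7, and N7 bears C5 and two hydrogens. Geometries from B3LYP-D3(BJ)/def2-SVP; on them electronic energies in the gas phase, barriers from the minimum at the reactant end of the path. This step's barrier is 58.7 kcal/mol at M06-2X/def2-TZVP and 60.2 kcal/mol at ωB97M-V/def2-TZVP: it moves by +1.5 kcal/mol. That move has a median of +0.1 kcal/mol in its class (419 steps computed alike) and runs from -1.2 kcal/mol to +1.2 kcal/mol in eight of ten: this step lies over the upper end of that span. A small median move, +0.1 kcal/mol: the allowance is what to mind; take the barrier at M06-2X/def2-TZVP of a next step computed alike and add the median of its class; the barrier at ωB97M-V/def2-TZVP should lie within 1.3 kcal/mol of that: eight of ten or more of the counted steps lay inside. This step's own barriers, 58.7 kcal/mol at M06-2X/def2-TZVP and 60.2 kcal/mol at ωB97M-V/def2-TZVP, differ by 1.5 kcal/mol; the sum with the median, 58.8 kcal/mol, is 1.4 kcal/mol off, outside the allowance. This step is one of the 419 steps counted.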